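`C/[N+:7]([O-:8])=[CH:9]/c1ccc(Cl)cc1.C[C:3]#[C:6]C(F)(F)F`

The nitrone `C/[N+:7]([O-:8])=[CH:9]/c1ccc(Cl)cc1` carries a methyl group on N7 and a chlorine-bearing aryl ring on C9, and the same nitrone enters both members. Each alkyne has a methyl group on C3. The alkynes differ in the group on C6: the trifluoromethyl member starts from `C[C:3]#[C:6]C(F)(F)F`, the hydroxymethyl member from `C[C:3]#[C:6]CO`. The reaction as drawn for the trifluoromethyl member is `C/[N+:7]([O-:8])=[CH:9]/c1ccc(Cl)cc1.C[C:3]#[C:6]C(F)(F)F>>C[N:7]1[O:8][C:3](C)=[C:6](C(F)(F)F)[C@H:9]1c1ccc(Cl)cc1`: C9-C6 forms, O8-C3 forms, and a five-membered ring closes. The varied group therefore stands directly on an atom that gains a bond.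

From the structures, the nitrone would be expected to act as an electron-rich dipole. The reaction should speed up when the alkyne is made electron-poor. The forecaster reasoned that the trifluoromethyl group would pull electron density out of the triple bond. The hydroxymethyl group was thought to be nearly neutral toward the triple bond. The forecaster expected the trifluoromethyl member to have the lower barrier, and it guessed a size for the gap between the two.

Throughout, the level is ωB97M-V/def2-TZVP//B3LYP-D3(BJ)/def2-SVP in the gas phase, the energies are given in electronic energy and a barrier is counted from the separated molecules, unless something else is named. Now the direction of the effect. The blind forecast that the trifluoromethyl member would have the lower barrier holds: the barrier in electronic energy above the separated molecules at ωB97M-V/def2-TZVP//B3LYP-D3(BJ)/def2-SVP in the gas phase for the trifluoromethyl member, 10.0 kcal/mol, is lower than that for the hydroxymethyl member, 14.6 kcal/mol. Set side by side, the barrier in electronic energy above the separated molecules at ωB97M-V/def2-TZVP//B3LYP-D3(BJ)/def2-SVP in the gas phase of the hydroxymethyl member lies 4.6 kcal/mol above that of the trifluoromethyl member. As for the size of that gap, the blind forecast of 3.0 kcal/mol for the gap by which the trifluoromethyl member would lie below the other, both barriers taken in electronic energy above the separated molecules at ωB97M-V/def2-TZVP//B3LYP-D3(BJ)/def2-SVP in the gas phase, came out 1.6 kcal/mol too small, which counts as a hit.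

The next place to look is the transition state of each member, where the reacting atoms form a ring of five atoms. The group sits on C6, and the bond to ask about is C9-C6, then O8-C3. Bond orders are Wiberg bond orders in the IAO basis, at B3LYP-D3(BJ)/def2-SVP. The two members are about the same in the C9-C6 distance, the O8-C3 distance, the mean share of their change in bond order that the two forming bonds have made and the synchronicity, all at the transition state. Within the trifluoromethyl member, the two forming bonds compare directly: at the transition state of the trifluoromethyl member, O8-C3 and C9-C6 are about equally far along. On the position along the path, the transition state is early in both members.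

The step ends at the ring-closed products, `CC1=C(C(F)(F)F)[C@@H](c2ccc(Cl)cc2)N(C)O1` and `CC1=C(CO)[C@@H](c2ccc(Cl)cc2)N(C)O1`. For these two ends, the reaction energy in electronic energy between the separate, relaxed molecules of the two sides at ωB97M-V/def2-TZVP//B3LYP-D3(BJ)/def2-SVP in the gas phase for the hydroxymethyl member, -49.0 kcal/mol, is higher than that for the trifluoromethyl member, -53.1 kcal/mol. The functional of the geometries closes the comparison: the barrier in electronic energy above the separated molecules at B3LYP-D3(BJ)/def2-SVP in the gas phase for the hydroxymethyl member, 10.4 kcal/mol, is higher than that for the trifluoromethyl member, 5.8 kcal/mol.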